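How high is the barrier of the change drawn below? `C(c1ccccc1)CC[N:1](CCC[CH2:4][Br:8])[C@@H](C)C(N1CCC[C@H]1C(=O)O)=O>>C(C[N+:1]1([C@@H](C)C(=O)N2[C@@H](CCC2)C(=O)O)CCC[CH2:4]1)Cc1ccccc1.[Br-:8]`

The step is a displacement of bromide by an amine of the same chain, which closes a ring.

Before any number, what can the drawing alone settle? N1 bears three carbon groups. One is a propyl chain that carries a phenyl ring. Another is a carbon with a methyl group, and that carbon continues into an amide whose far side holds a carboxylic acid group. The third is a chain of four carbons whose terminal methylene, C4, holds Br8. Two changes are required: N1-C4 forms and C4-Br8 breaks. The product has a new ring of five members, its nitrogen bears a formal positive charge, and the bromine appears as bromide.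

What has to be known next? A sceptic wants the geometry of the saddle point: how long are the two reacting bonds there? A length alone says little, and a reference is needed on each side. The calculation places C4-Br8 at 1.96 Å in the path's first minimum. Beside that picture stands 2.09 Å for N1-C4 and 2.50 Å for C4-Br8 at the transition state. The remaining reference is N1-C4 at 1.52 Å in the path's last minimum.

Distances leave one question open: how much bonding do those stretched contacts carry? Note that the Wiberg bond orders come from GFN2-xTB. The calculation assigns N1-C4 with a bond order of 0.31 at the saddle and C4-Br8 with a bond order of 0.56.

Only now can the opening question be taken up. The energies and geometries rest on a neural network potential named OrbMol v2. As for energies, gas-phase free energy (low modes after Grimme, 1 atm and 298 K) is meant, measured from the minimum on the reactant side, if nothing else is said. The climb comes out as a barrier of 25.3 kcal/mol. One initial conformer stands behind the barrier.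

One thing remains to be asked: what does the whole step yield in energy? The calculation finds a -2.8 kcal/mol reaction energy, from start to end of the path, with the products still together as an ion pair. The potential mimics ωB97M-V/def2-TZVPD.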